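We put the step on the board: `C[O:4][C:9][CH2:2]C1CCCC1>>C[O:4]/[CH:9]=[CH:2]/C1CCCC1`. Two bonds to hydrogen are at stake: H2-C9 forms and H2-C2 breaks. Let us look at the left side. C9 carries O4 and C2 and nothing else, while C2 carries H2, a second hydrogen and the five-membered ring. On the right side, C9 bears the former H2, and C2-C9 rises to a double bond. The methyl group on O4 and the ring are drawn alike on both sides.

As drawn, from left to right, this step is a 1,2-shift of hydrogen in a singlet carbene.

We locate the saddle point, and the minima on both sides of it, at B3LYP-D3(BJ)/def2-SVP. That is the level of the geometries, and every other level we bring in is a single point on those structures. For the energies, we write on the board: the setting, unless another is named: electronic energy, B3LYP-D3(BJ)/def2-SVP, the gas phase, with a barrier measured from the reactant at its lowest located minimum.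

Now the questions. What happens to the barrier when we leave the level of the geometries and keep the structures? Which way does each level take it, and by how much? How high is the barrier at each level? And what is the reaction energy at each?

We begin with the two levels that share a basis set, and we end with the level that has another functional. For the opening pair, set against B3LYP-D3(BJ)/def2-SVP, B3LYP/6-31G(d)//B3LYP-D3(BJ)/def2-SVP raises the barrier, counted from the reactant at its lowest located minimum, by 2.1 kcal/mol; both barriers are in electronic energy in the gas phase. Next on the board, set against B3LYP-D3(BJ)/def2-SVP, B3LYP-D3(BJ)/6-31G(d)//B3LYP-D3(BJ)/def2-SVP raises the barrier, counted from the reactant at its lowest located minimum, by 2.8 kcal/mol; both barriers are in electronic energy in the gas phase. Last, set against B3LYP-D3(BJ)/def2-SVP, M06-2X/def2-TZVP//B3LYP-D3(BJ)/def2-SVP moves the barrier, counted from the reactant at its lowest located minimum, by 0.3 kcal/mol: the two values count as about the same; both barriers are in electronic energy in the gas phase.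

Now the barriers themselves, in that order, with the level of the geometries at the head. In the calculation, that level has a 20.3 kcal/mol barrier above the reactant at its lowest located minimum, in electronic energy at B3LYP-D3(BJ)/def2-SVP in the gas phase. Beside it we write a 22.4 kcal/mol barrier above the reactant at its lowest located minimum, in electronic energy at B3LYP/6-31G(d)//B3LYP-D3(BJ)/def2-SVP in the gas phase. The next line carries a 23.1 kcal/mol barrier above the reactant at its lowest located minimum, in electronic energy at B3LYP-D3(BJ)/6-31G(d)//B3LYP-D3(BJ)/def2-SVP in the gas phase. The closing line of this column carries a 20.0 kcal/mol barrier above the reactant at its lowest located minimum, in electronic energy at M06-2X/def2-TZVP//B3LYP-D3(BJ)/def2-SVP in the gas phase.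

We turn to the other end of the step, the structure with the former H2 on C9, and keep the order of levels. The level of the geometries has a -50.8 kcal/mol reaction energy between the reactant and the product, each at its lowest located minimum, in electronic energy at B3LYP-D3(BJ)/def2-SVP in the gas phase. Beside it we write a -49.9 kcal/mol reaction energy between the reactant and the product, each at its lowest located minimum, in electronic energy at B3LYP/6-31G(d)//B3LYP-D3(BJ)/def2-SVP in the gas phase. The next line carries a -49.4 kcal/mol reaction energy between the reactant and the product, each at its lowest located minimum, in electronic energy at B3LYP-D3(BJ)/6-31G(d)//B3LYP-D3(BJ)/def2-SVP in the gas phase. The board ends with a -50.0 kcal/mol reaction energy between the reactant and the product, each at its lowest located minimum, in electronic energy at M06-2X/def2-TZVP//B3LYP-D3(BJ)/def2-SVP in the gas phase.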